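`C[SiH2:6][CH2:9][C@H:2](c1cccc(Cl)c1)[F:1]`

A: C2 carries the fluorine F1 and a phenyl ring with a chlorine in the meta position, and its neighbour C9 is a methylene bound to Si6, which holds a methyl group and two hydrogens: `C[SiH2:6][CH2:9][C@H:2](c1cccc(Cl)c1)[F:1]>>C[SiH2:6][F:1].Clc1cccc([CH:2]=[CH2:9])c1`.

B: Which bonds change?

A: Si6-F1 forms. Si6-C9 and C2-F1 break. C9-C2 rises to a double bond. As drawn, from left to right, this step is a four-centre beta-elimination of a 2-substituted ethylsilane.

B: What would one expect for the climb, working from the structures alone?

A: The forecaster pictured a single four-centre event with no outside base or nucleophile. It reasoned that the aryl ring and the silicon would stabilize the positive character left on C2. It argued that poor orbital overlap in the four-centre geometry and the strong carbon-fluorine bond would work against the step.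

B: And the overall balance of bonds?

A: The forecaster judged that the very strong silicon-fluorine bond would be the dominant term. It reasoned that this bond and a carbon-carbon pi bond conjugated with the aryl ring should outweigh the lost carbon-fluorine and silicon-carbon bonds. It concluded that the step should be clearly downhill in electronic energy.

B: Then let us turn to the calculation. How high is the climb?

A: The level is ωB97M-V/def2-TZVP//B3LYP-D3(BJ)/def2-SVP in the gas phase, the energies are given in electronic energy and a barrier is counted from the reactant at its lowest located minimum, unless something else is named. The calculation gives a 31.7 kcal/mol barrier above the reactant at its lowest located minimum, in electronic energy at ωB97M-V/def2-TZVP//B3LYP-D3(BJ)/def2-SVP in the gas phase. The blind forecast of 33.0 kcal/mol for the barrier in electronic energy above the reactant at its lowest located minimum at ωB97M-V/def2-TZVP//B3LYP-D3(BJ)/def2-SVP in the gas phase lies 1.3 kcal/mol over the calculated value and counts as a hit.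

B: What happens beyond the bare electronic energy?

A: Zero-point energy is the vibrational energy that a molecule keeps even at absolute zero. Next comes a 30.0 kcal/mol barrier above the reactant at its lowest located minimum, in electronic energy with zero-point energy at ωB97M-V/def2-TZVP//B3LYP-D3(BJ)/def2-SVP in the gas phase.

B: And enthalpy?

A: Enthalpy brings a 30.0 kcal/mol barrier above the reactant at its lowest located minimum, in enthalpy at ωB97M-V/def2-TZVP//B3LYP-D3(BJ)/def2-SVP in the gas phase.

B: What about free energy, with its choices?

A: Free energy enters with a 29.9 kcal/mol barrier above the reactant at its lowest located minimum, in free energy (harmonic, 1 atm) at ωB97M-V/def2-TZVP//B3LYP-D3(BJ)/def2-SVP in the gas phase. The low modes then bring a 30.0 kcal/mol barrier above the reactant at its lowest located minimum, in free energy (low modes after Grimme, 1 atm) at ωB97M-V/def2-TZVP//B3LYP-D3(BJ)/def2-SVP in the gas phase. The standard state comes up next, with a 29.9 kcal/mol barrier above the reactant at its lowest located minimum, in free energy (harmonic, 1 M) at ωB97M-V/def2-TZVP//B3LYP-D3(BJ)/def2-SVP in the gas phase and a 30.0 kcal/mol barrier above the reactant at its lowest located minimum, in free energy (low modes after Grimme, 1 M) at ωB97M-V/def2-TZVP//B3LYP-D3(BJ)/def2-SVP in the gas phase.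

B: Where does the step lead?

A: The path closes with a -20.3 kcal/mol reaction energy between the minima at the two ends of the path, in electronic energy at ωB97M-V/def2-TZVP//B3LYP-D3(BJ)/def2-SVP in the gas phase. The geometry's own functional gives a -17.8 kcal/mol reaction energy between the minima at the two ends of the path, in electronic energy at B3LYP-D3(BJ)/def2-SVP in the gas phase. The final figure is a -16.1 kcal/mol reaction energy between the separate, relaxed molecules of the two sides, in electronic energy at ωB97M-V/def2-TZVP//B3LYP-D3(BJ)/def2-SVP in the gas phase. The blind forecast of -15.0 kcal/mol for the reaction energy in electronic energy between the separate, relaxed molecules of the two sides at ωB97M-V/def2-TZVP//B3LYP-D3(BJ)/def2-SVP in the gas phase lies 1.1 kcal/mol over the calculated value and counts as a hit.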